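Student: What has to happen to the atoms in `C[C:7]1=[N+:1]([O-:4])CCC1.CC(=O)[C:8](C)=[CH2:6]>>CC(=O)[C@:8]1(C)[C@@:7]2(C)CCC[N:1]2[O:4][CH2:6]1`?

Tutor: Start with the bonds that have to be made and broken, and read them off the labels. Two bonds form: C7-C8 and O4-C6. C7-N1 drops to a single bond, and C8-C6 drops to a single bond.

As drawn, from left to right, this step is a 1,3-dipolar cycloaddition of a nitrone to an alkene.

Now take the two molecules one at a time. The first, `C[C:7]1=[N+:1]([O-:4])CCC1`, is a ring of five atoms. N1 carries a formal positive charge and is bonded to O4, which stands outside the ring and carries a formal negative charge. C7 carries a methyl group and is double-bonded to N1, and three methylene groups link C7 and N1 around the ring. The second molecule, `[CH2:6]=[C:8](C)C(C)=O`, has its double bond between C8 and C6. C6 is a methylene end, and C8 carries a methyl group and an acetyl group.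

N1 stands between O4 and C7, so O4 and C7 are the two atoms that take up the new bonds, and C6 and C8 are their counterparts on the alkene. The product, `CC(=O)[C@@:8]1(C)[CH2:6][O:4][N:1]2CCC[C@@:7]21C`, holds two rings of five atoms, and these rings share one bond. In it, C8 has four carbon neighbours.

The path we follow is the exo one, with the carbonyl of the acetyl group s-trans to the C8-C6 double bond. Here exo means that the acetyl group, the reference group on the alkene, points away from the side of the dipole's middle atom. At the transition state the reacting atoms form a ring of five atoms.

We need two conventions for the numbers. As for the energies, unless something else is named, an energy here is an electronic energy at B3LYP-D3(BJ)/def2-SVP in the gas phase and a barrier is counted from the complex of the two partners. As for the bonds, the charges are IAO charges and the bond orders are of Wiberg's kind, in the IAO basis.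

Now walk along the path from the reactant end. Look at C7-C8 and O4-C6: 50% of the way along the stretch of the path in which the bonds change, the electronic energy at B3LYP-D3(BJ)/def2-SVP in the gas phase lies 21.9 kcal/mol above the complex of the two partners; C7-C8 measures 2.38 Å (bond order 0.27), O4-C6 measures 1.88 Å (0.47).

Where does the transition state lie? The transition state is reached at 56% of the stretch of the path in which the bonds change.

How high is it? The climb comes out as a 22.4 kcal/mol barrier at B3LYP-D3(BJ)/def2-SVP in the gas phase, in electronic energy, above the complex of the two partners. Beside it stands a 22.9 kcal/mol barrier at ωB97M-V/def2-TZVP//B3LYP-D3(BJ)/def2-SVP in the gas phase, in electronic energy, above the complex of the two partners.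

How far have the forming bonds come there? At the transition state the two forming bonds stand, on average, at 47% of their change in bond order; under 40% counts as early and over 60% as late, so it is central; the per cent of the stretch measures something else, the place on the way.

Along the path the bonds change in one stage.

Then take C7-C8 and O4-C6 again: 98% of the way along the stretch of the path in which the bonds change, the electronic energy at B3LYP-D3(BJ)/def2-SVP in the gas phase lies 2.9 kcal/mol above the complex of the two partners; C7-C8 measures 1.70 Å (bond order 0.85), O4-C6 measures 1.45 Å (0.93).

The path goes on beyond the point at 98% of that stretch: the energy there is still 7.6 kcal/mol above the minimum at the product end of the path. The step has a reaction energy of -4.7 kcal/mol at B3LYP-D3(BJ)/def2-SVP in the gas phase, in electronic energy, between the minima at the two ends of the path. With the geometries unchanged, a better level, ωB97M-V/def2-TZVP, gives this step a reaction energy of -13.7 kcal/mol.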